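`C#[C:8][C:9](=O)O.C=[C:7]=[C:4](C)C>>C#[C:8][C:4](C)(C)[C:7](=C)[C:9](=O)O` Of the bonds that form or break, which has come furthest at the transition state: the one between the acid carbon and the central allene carbon, or the one between the alkyne carbon and the dimethyl-bearing allene carbon?

As drawn, propiolic acid, `C#[C:8][C:9](=O)O`, meets a dimethyl-substituted allene, `C=[C:7]=[C:4](C)C`, and the product is `C#[C:8][C:4](C)(C)[C:7](=C)[C:9](=O)O`. The carboxyl group and the ethynyl group part and add across one double bond of the allene: C4-C8 forms, C7-C9 forms, C9-C8 breaks. The reacting atoms form a ring of four at the transition state. In the calculation, the reactant end of the path is one complex in which the two partners lie side by side.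

Bond by bond, the Wiberg order (IAO basis, at B3LYP-D3(BJ)/def2-SVP) at the reactant end of the path, then at the transition state, then at the product end: C4-C8 0.00, 0.23, 1.02; C7-C9 0.01, 0.84, 0.98; C9-C8 1.02, 0.72, 0.00; C4-C7 1.86, 1.10, 0.96. C7-C9 joins the carboxyl carbon to the central carbon of the allene, and C4-C8 joins the inner alkyne carbon to the allene terminus that bears the two methyl groups; at the transition state C7-C9, which forms, has gone through 86% of its change in bond order, the most among the bonds that form or break, and C4-C8, which forms, through 22%, the least. The transition state has a single imaginary frequency of 659i cm-1; of the stretching of the three forming and breaking bonds in that mode C4-C8 makes up the largest share, 53%.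

The IAO charges on the labelled atoms, at B3LYP-D3(BJ)/def2-SVP, in e, again at the reactant end of the path, the transition state and the product end: C8 -0.06, -0.12, -0.02; C9 0.52, 0.46, 0.51; C7 0.00, -0.03, -0.04; C4 -0.01, 0.26, 0.04. C4 is the allene carbon with the two methyl groups, doubly bonded to C7 in the drawing, and of the three places it is at the transition state that C4 is most positive: by 0.27 e against the reactant end of the path, by 0.22 e against the product end. Summed without regard to sign, the charge on the labelled atoms is larger at the transition state than at either end of the path. The Wiberg orders of an atom's own changing bonds, summed at the reactant end of the path, then at the transition state, then at the product end: C4 (C4-C8 and C4-C7): 1.86, 1.33, 1.98, with its lowest value at the transition state. Of every 100 labelled carbon and hydrogen atoms, in the steps computed for this set as this one was, that have two or more changing bonds and are more positive at the transition state than at either end of the path, the sum of these bonds' orders is lowest at the transition state, by 0.10 or more against both ends, in 84, neither lowest nor highest by that much in 15, and highest in 1; C4 is one of the 84 with the lowest sum at the transition state.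

For this exchange of the carboxyl group from the alkyne carbon to the allene, the calculation gives a barrier in electronic energy above the separated molecules at ωB97M-V/def2-TZVP//B3LYP-D3(BJ)/def2-SVP in the gas phase that comes to 60.2 kcal/mol.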